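The bonds to be made and broken carry the atom labels of the reaction as drawn: `O=[c:1]1[o:4][c:9](-c2ccc(C3CCCC3)o2)[n:6][s:5]1>>O=[C:1]=[O:4].c1cc([C:9]#[N+:6][S-:5])oc1C1CCCC1`. As drawn, from left to right, this step is a loss of carbon dioxide from a 1,3,4-oxathiazol-2-one to a nitrile sulfide. The reactant, `O=[c:1]1[o:4][c:9](-c2ccc(C3CCCC3)o2)[n:6][s:5]1`, is a five-membered ring of C1, O4, C9, N6 and S5, with no formal charges as drawn. C1 carries an exocyclic carbonyl oxygen and is bonded within the ring to O4 and S5. O4 links C1 to C9. C9 is bonded to O4 and N6 and carries the one substituent of the ring, a furan ring attached through the carbon next to the furan oxygen. The other carbon next to that oxygen bears a cyclopentyl group. N6 connects C9 to S5, and neither N6 nor S5 bears a substituent. Two ring bonds break, C9-O4 and S5-C1, and no new connection forms between atoms that were apart in the ring. C1-O4 rises to a double bond, and C9-N6 rises to a triple bond. The ring thereby divides into two fragments. One is carbon dioxide, `O=[C:1]=[O:4]`, in which C1 now bears two doubly bonded oxygen atoms and nothing else. The other, `[S-:5][N+:6]#[C:9]c1ccc(C2CCCC2)o1`, is an open chain: C9 now bears the furan ring and a triple bond to N6, N6 carries a formal positive charge, and S5, now terminal, carries a formal negative charge. Barriers from the reactant at its lowest located minimum, in electronic energy, in the gas phase, on geometries optimised at B3LYP-D3(BJ)/def2-SVP. The barrier of this step: 35.5 kcal/mol at B3LYP/def2-SVP; 34.3 kcal/mol at B3LYP-D3(BJ)/def2-SVP; the move, -1.2 kcal/mol. Of its class 170 steps are computed alike: for them that move has a median of -0.2 kcal/mol, and eight of ten lie between -0.4 kcal/mol and -0.1 kcal/mol: this step lies under the lower end of that span. Between B3LYP/def2-SVP and B3LYP-D3(BJ)/def2-SVP the class's median move is small, -0.2 kcal/mol: on a next step of this class computed alike it is the allowance that counts: 0.2 kcal/mol around the barrier at B3LYP/def2-SVP with the median added, as in eight of ten or more of these steps. This step's own sum, 35.3 kcal/mol, misses its barrier at B3LYP-D3(BJ)/def2-SVP by 1.0 kcal/mol: more than the allowance; with nothing added the two barriers lie 1.2 kcal/mol apart; this step is itself among the 170 steps counted.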